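The problem concerns the fragmentation `[H]/N=[C:6](/[C:1](=C)C)[NH:9][CH:2]=O>>C=[C:1](C)[CH:2]=O.N=[C:6]=[NH:9]`, in which the reactant `[H]/N=[C:6](\[NH:9][CH:2]=O)[C:1](=C)C` gives the two products `C=[C:1](C)[CH:2]=O` and `N=[C:6]=[NH:9]`. How high is the barrier above the reactant, and which of the two breaking bonds, C6-C1 or N9-C2, is further along at the transition state? The answer is wanted in the following convention. Bond orders (Wiberg, IAO basis) and IAO charges are ours, at B3LYP-D3(BJ)/def2-SVP on the geometries of the RGD1 data set. The saddle point and the energies are that set's own: electronic energies at B3LYP-D3/TZVP in the gas phase, each side as the set optimised it, each molecule on its own. The set assigned the saddle point to this reaction with a trained classifier, and it reports no path followed from it at a DFT level.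

The solution begins with the drawn structures. In the reactant, C6 carries C1 of the isopropenyl group and also N9, and N9 carries the formyl carbon C2. In the products, C1 is bonded to C2, while C6 and N9 remain bonded in the second fragment. C1-C2 forms, C6-C1 breaks and N9-C2 breaks. The reacting atoms C1, C6, N9 and C2 make up a ring of four atoms at the transition state.

The forecaster reasoned that a formyl shift within so tight a frame would be geometrically and electronically disfavoured, so that the barrier should be high. It reasoned that the second amidine nitrogen could weaken the departing carbon-nitrogen bond, and that the substituents on C1 should bring the barrier down somewhat. The forecaster expected the new carbon-carbon bond to be long at the saddle point, since it thought bond making would be slow to develop in a fragmentation. The forecaster pictured the breaking carbon-carbon bond as stretched but not broken.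

On the height of the step, the calculation gives an 82.2 kcal/mol barrier above the reactant. The blind forecast of 47.0 kcal/mol for the barrier lies 35.2 kcal/mol under the calculated value. The balance between the two sides is a 24.7 kcal/mol reaction energy. For the back reaction this leaves a 57.5 kcal/mol reverse barrier above the separate products.

The geometry of the four-atom ring comes next. The optimised saddle point has lengths of 1.77 Å for C1-C2 and 2.04 Å for C6-C1 and 1.62 Å for N9-C2 at the transition state. For the forming bond, the forecast of 2.05 Å for C1-C2 is 0.28 Å longer than the calculated value. The forecast of 1.95 Å for C6-C1 is 0.09 Å shorter than the calculated value and counts as a hit.

What remains is the comparison of the two breaking bonds. In shares of change, C6-C1 stands at 66% of its change in bond order, and N9-C2 stands at 42% of its change in bond order. At the transition state, C6-C1 is further along than N9-C2.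

The answer: a barrier of 82.2 kcal/mol above the reactant at B3LYP-D3/TZVP; C6-C1 further along than N9-C2 at the transition state.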